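Two bonds have to be made when the ketene `CC[CH:7]=[C:8]=O` meets the aldehyde `COC(=O)OC[CH:9]=[O:3]`: C7-C9 forms, joining the ethyl-bearing end of the ketene to the aldehyde carbon, and C8-O3 forms, joining the central ketene carbon to the aldehyde oxygen. C7-C8 drops to a single bond, and C9-O3 drops to a single bond.

What does that make? The product `CC[C@@H:7]1[C:8](=O)[O:3][C@H:9]1COC(=O)OC` carries a four-membered ring. C7 bears the ethyl group, C8 keeps its own oxygen as a carbonyl oxygen, and C9 bears the side chain of the aldehyde, a methylene group bound through oxygen to the methyl carbonate group.

Where do the structures of this step come from? The saddle point and the minima on both sides were optimised at B3LYP-D3(BJ)/def2-SVP, and every other level named below is a single point on those geometries. Two questions are open. How high is the barrier at the geometry's own level? And how far does the number differ from one level to the next?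

The first question needs a convention: barriers are counted from the separated molecules; unless something else is named they are given in electronic energy, in the gas phase, at B3LYP-D3(BJ)/def2-SVP. For this ketene and this aldehyde the calculation arrives at a barrier in electronic energy above the separated molecules at B3LYP-D3(BJ)/def2-SVP in the gas phase that comes to 17.1 kcal/mol. The step as a whole comes with a -37.4 kcal/mol reaction energy in electronic energy between the separate, relaxed molecules of the two sides at B3LYP-D3(BJ)/def2-SVP in the gas phase.

What happens if the functional stays and the basis set is exchanged? This single point yields a barrier in electronic energy above the separated molecules at B3LYP-D3(BJ)/6-31G(d)//B3LYP-D3(BJ)/def2-SVP in the gas phase that comes to 15.6 kcal/mol. Beside it stands a -38.4 kcal/mol reaction energy in electronic energy between the separate, relaxed molecules of the two sides at B3LYP-D3(BJ)/6-31G(d)//B3LYP-D3(BJ)/def2-SVP in the gas phase. In electronic energy in the gas phase, the change from B3LYP-D3(BJ)/def2-SVP to B3LYP-D3(BJ)/6-31G(d)//B3LYP-D3(BJ)/def2-SVP lowers the barrier, counted from the separated molecules, by 1.5 kcal/mol.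

Now the other functional, with the first of its two basis sets. What does that single point give? Here the saddle point comes out with a barrier in electronic energy above the separated molecules at ωB97X-D/6-311+G(d,p)//B3LYP-D3(BJ)/def2-SVP in the gas phase that comes to 22.7 kcal/mol. For the whole step there is a -37.6 kcal/mol reaction energy in electronic energy between the separate, relaxed molecules of the two sides at ωB97X-D/6-311+G(d,p)//B3LYP-D3(BJ)/def2-SVP in the gas phase. In electronic energy in the gas phase, the change from B3LYP-D3(BJ)/def2-SVP to ωB97X-D/6-311+G(d,p)//B3LYP-D3(BJ)/def2-SVP raises the barrier, counted from the separated molecules, by 5.7 kcal/mol.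

And with its second basis set? The remaining single point returns a barrier in electronic energy above the separated molecules at ωB97X-D/def2-TZVP//B3LYP-D3(BJ)/def2-SVP in the gas phase that comes to 22.9 kcal/mol. With it goes a -37.0 kcal/mol reaction energy in electronic energy between the separate, relaxed molecules of the two sides at ωB97X-D/def2-TZVP//B3LYP-D3(BJ)/def2-SVP in the gas phase. In electronic energy in the gas phase, the change from B3LYP-D3(BJ)/def2-SVP to ωB97X-D/def2-TZVP//B3LYP-D3(BJ)/def2-SVP raises the barrier, counted from the separated molecules, by 5.8 kcal/mol.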